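Let us put the two pairings on the whiteboard and start with what sits on the reacting atoms. One pairing is `CC(=O)O/[CH:3]=[CH:1]/[CH:4]=[CH2:7].O=C[C:6](F)=[CH2:2]>>CC(=O)O[C@@H:3]1[CH:1]=[CH:4][CH2:7][CH2:2][C@@:6]1(F)C=O`, and the other is `c1coc(/[CH:3]=[CH:1]/[CH:4]=[CH2:7])c1.O=C[C:6](F)=[CH2:2]>>O=C[C@@:6]1(F)[C@H:3](c2ccco2)[CH:1]=[CH:4][CH2:7][CH2:2]1`. The dienophile is the same in both. We see C6 carrying a fluorine and a formyl group, and C2 as a bare methylene end. On the diene, C7 is also a bare methylene end, and C3 is the terminus that carries the group we vary. That group is an acetoxy group, attached through its oxygen, in one member and a 2-furyl group, attached through a ring carbon, in the other. Our change therefore sits directly on an atom that gains a bond. C7-C2 forms, C3-C6 forms, and a ring of six atoms closes. C1-C3 drops to a single bond, C7-C4 drops to a single bond and C2-C6 drops to a single bond, while C4-C1 rises to a double bond.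

The forecaster reasoned that positive charge would build at C3. It argued that the barrier would depend on how well the group there feeds electron density into the diene. The forecaster expected the 2-furyl ring to raise the diene's highest occupied orbital and to spread that charge over the ring and its oxygen. The forecaster thought that the acetoxy oxygen would lose much of its donation to the ester carbonyl. The forecaster concluded that the 2-furyl member would have the lower barrier, and it also guessed the size of the gap.

Here the level is ωB97M-V/def2-TZVP//B3LYP-D3(BJ)/def2-SVP in the gas phase, energies are told in electronic energy and a barrier is measured from the separated molecules, save where something else is named. Each member's transition state is the exo one; the endo paths are not compared here. The blind forecast that the 2-furyl member would have the lower barrier holds: the barrier in electronic energy above the separated molecules at ωB97M-V/def2-TZVP//B3LYP-D3(BJ)/def2-SVP in the gas phase for the 2-furyl member, 16.1 kcal/mol, is lower than that for the acetoxy member, 18.7 kcal/mol. As for the size of the separation, the blind forecast of 2.0 kcal/mol for the gap by which the 2-furyl member would lie below the other, both barriers taken in electronic energy above the separated molecules at ωB97M-V/def2-TZVP//B3LYP-D3(BJ)/def2-SVP in the gas phase, came out 0.6 kcal/mol too small, which counts as a hit. Going from the acetoxy member to the 2-furyl member, the barrier in electronic energy above the separated molecules at ωB97M-V/def2-TZVP//B3LYP-D3(BJ)/def2-SVP in the gas phase of the 2-furyl member lies 2.6 kcal/mol below that of the acetoxy member.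

Now we look inside each transition state. By bond order is meant the Wiberg bond order in the IAO basis, by charge the IAO charge, at B3LYP-D3(BJ)/def2-SVP. We begin at the carbon that carries the group, with the bond it has to make. C3-C6 at the transition state of the acetoxy member, 2.73 Å, is shorter than that bond at the transition state of the 2-furyl member, 2.77 Å. Next we cross to the other end of the diene and take C7-C2 and the atoms around it. The two members are about the same in the C7-C2 distance, the charge on C7, the charge on C2 and the charge on C6, all at the transition state.

Within each member, we can set the two new bonds beside each other. C3-C6 at the transition state of the acetoxy member, 2.73 Å, is longer than C7-C2, 1.99 Å, and at the transition state of the acetoxy member, C3-C6 is less advanced than C7-C2. C3-C6 at the transition state of the 2-furyl member, 2.77 Å, is longer than C7-C2, 2.01 Å, and at the transition state of the 2-furyl member, C7-C2 is further along than C3-C6. Where each sits along its path is plain enough to state: the transition state is early in both members.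

Back on C3, we write the charge of each member on the board. The charge on C3 at the transition state of the 2-furyl member, -0.13 e, is more negative than that at the transition state of the acetoxy member, 0.07 e.

Then we go to where the step ends, with the ring closed in both products. The reaction energy in electronic energy between the separate, relaxed molecules of the two sides at ωB97M-V/def2-TZVP//B3LYP-D3(BJ)/def2-SVP in the gas phase for the acetoxy member, -47.1 kcal/mol, is lower than that for the 2-furyl member, -44.0 kcal/mol.

One more look at the two barriers remains. The barrier in electronic energy above the separated molecules at B3LYP-D3(BJ)/def2-SVP in the gas phase for the 2-furyl member, 7.2 kcal/mol, is lower than that for the acetoxy member, 10.2 kcal/mol.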